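`CO[C:4]1=[C:8](Cl)[CH2:6][N:7]=[N:2][CH2:9]1>>CO[C:4]([C:8](Cl)=[CH2:6])=[CH2:9].[N:7]#[N:2]`

`CO[C:4]1=[C:8](C(F)(F)F)[CH2:6][N:7]=[N:2][CH2:9]1>>CO[C:4]([C:8](C(F)(F)F)=[CH2:6])=[CH2:9].[N:7]#[N:2]`

The pair shown is made of two reactions of a single class: each time, from left to right as drawn, a retro-Diels-Alder loss of dinitrogen from a 3,6-dihydropyridazine to a diene.

The chloro member and the trifluoromethyl member make the same bond changes on the same ring atoms. On the left of each stands one molecule, a six-membered ring that holds a carbon-carbon double bond with a methoxy group on it and a nitrogen-nitrogen double bond. On the right of each stand two molecules: an open-chain diene and dinitrogen. C6-N7 and C9-N2 break. C6-C8 and C4-C9, single on the left, each rise to a double bond on the right. C8-C4, the ring double bond on the left, drops to a single bond and becomes the link between the two halves of the diene. N2-N7 rises to a triple bond, and these two atoms make up the dinitrogen. The one group that is changed stands on C8: a chlorine atom in the chloro member, a trifluoromethyl group in the trifluoromethyl member. It sits on C8 on both sides, on a ring carbon on the left and on an inner carbon of the diene on the right. C8 is itself an atom whose bonds change, and it stands next to C6, one end of the broken C6-N7 bond.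

Neither the kind of energy nor the medium changes: each number is an electronic reaction energy in the gas phase; reaction energies are ranked with their signs, the more negative being the lower, and not ranked at 1.0 kcal/mol or less apart; structures are not part of the comparison: reactants and products are those optimised at B3LYP-D3(BJ)/def2-SVP for both levels; one definition serves both members: right-hand side less left-hand side, taken between the separate, relaxed molecules of the two sides. At B3LYP-D3(BJ)/def2-SVP, -35.5 kcal/mol is computed as the reaction energy of the chloro member, -33.7 kcal/mol as that of the trifluoromethyl member, so that the chloro member lies 1.8 kcal/mol lower. At B3LYP-D3(BJ)/def2-TZVP the chloro member shows a reaction energy of -41.5 kcal/mol, the trifluoromethyl member one of -40.6 kcal/mol: too close to call, the difference being 0.9 kcal/mol. The trifluoromethyl member's reaction energy less the chloro member's equals the energy of an exchange on paper, in which the trifluoromethyl member's reaction runs forwards and the chloro member's backwards. Between B3LYP-D3(BJ)/def2-SVP and B3LYP-D3(BJ)/def2-TZVP the shifts in reaction energy are -6.0 kcal/mol for the chloro member, -6.9 kcal/mol for the trifluoromethyl member; the difference between the two changes by 0.9 kcal/mol, from +1.8 kcal/mol to +0.9 kcal/mol. For 315 counted pairs from 253 reactions of the class, the median sizes are 6.1 kcal/mol for the shift of a reaction energy and 0.3 kcal/mol for the change of a difference; in eight pairs out of ten the change stays at 0.7 kcal/mol or less; a lower member is named at B3LYP-D3(BJ)/def2-SVP in 240 pairs; at B3LYP-D3(BJ)/def2-TZVP that member stays lower in 224, gives way in none, and the call is too close in 16; this pair was itself counted for the class. If a further pair from the class is to be judged, carry the difference at B3LYP-D3(BJ)/def2-SVP over unchanged; eight times out of ten the difference at B3LYP-D3(BJ)/def2-TZVP lies within 0.7 kcal/mol of that; the lower member stays the lower in 224 of 240 pairs that can be ranked; one reaction energy alone shifts by 6.1 kcal/mol in the median, at least double the 0.3 kcal/mol of a difference; the counts compare one setting with the other and give no verdict on either level. For this pair the rule is off by 0.9 kcal/mol, a miss outside the 0.7 kcal/mol that covers eight pairs in ten; at B3LYP-D3(BJ)/def2-SVP the lower reaction energy belongs to the chloro member; at B3LYP-D3(BJ)/def2-TZVP the call is too close.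

How often such an estimate holds was counted on some computed cases of the class; for further cases it may hold less often.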